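What has to happen to the bonds in `Cl[C:4](=[CH2:2])[CH:6]=[O:8].CCO[CH:7]=[CH2:3]>>CCO[C@H:7]1[O:8][CH:6]=[C:4](Cl)[CH2:2][CH2:3]1`, and how high is the barrier of this step?

Two bonds have to be made, C2-C3 and O8-C7, and three double bonds have to give way: C2-C4, C6-O8 and C3-C7. As drawn, from left to right, this step is a hetero-Diels-Alder reaction of a heterodiene with an alkene.

Let us take the two molecules in turn. The heterodiene is `[CH2:2]=[C:4](Cl)[CH:6]=[O:8]`, an aldehyde with a chlorine on the carbon next to the carbonyl group. Read its four reacting atoms along the chain: C2 is a methylene end, C4 bears the chlorine, C6 is the aldehyde carbon with its hydrogen, and O8 is the carbonyl oxygen. The alkene is `[CH2:3]=[CH:7]OCC`, ethyl vinyl ether. Its C3 is a methylene end, and C7 bears one hydrogen and the ethoxy group, attached through that group's oxygen.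

Now pair the ends. The methylene end C2 meets the methylene end C3, and C2-C3 forms as a new carbon-carbon bond. At the other end, the carbonyl oxygen O8 meets C7, and O8-C7 forms as a new carbon-oxygen bond. Within the heterodiene, C2-C4 drops to a single bond and C6-O8 drops to a single bond, while C4-C6, single in the aldehyde, rises to a double bond. Within the alkene, C3-C7 drops to a single bond.

The product, `CCO[C@@H:7]1[CH2:3][CH2:2][C:4](Cl)=[CH:6][O:8]1`, has a new six-membered ring of five carbons and one oxygen, O8. C7 now bears two oxygens, the ring oxygen and the ethoxy oxygen, along with its hydrogen, and it is a stereocentre as drawn. The chlorine stays on C4, which now shares the ring's one double bond with C6.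

Both barriers are electronic energies in the gas phase, counted from the separated molecules, on geometries from B3LYP-D3(BJ)/def2-SVP. The barrier of this step: 8.2 kcal/mol at B3LYP-D3(BJ)/def2-SVP; 11.7 kcal/mol at B3LYP-D3(BJ)/def2-TZVP; the move, +3.5 kcal/mol. The class's own record, 153 steps computed alike: a median move of +3.8 kcal/mol, eight of ten from +3.0 kcal/mol to +4.5 kcal/mol: this step lies inside that span. Add the class's median to a barrier at B3LYP-D3(BJ)/def2-SVP: in eight of ten or more of these steps the sum lay within 0.8 kcal/mol of the barrier at B3LYP-D3(BJ)/def2-TZVP; on a next step of the class allow for as much. Tried on this step: 12.0 kcal/mol expected, 11.7 kcal/mol found at B3LYP-D3(BJ)/def2-TZVP: off by 0.3 kcal/mol, inside the allowance.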